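In `[CH2:3]=[CH:7]/[CH:6]=[CH:4]\[CH2:9]F` the saturated carbon C9 carries a fluorine and the hydrogen H9, and it is joined to C4, the near end of a chain of four unsaturated carbons that runs through C6 and C7 to the terminal methylene C3. The double bond between C4 and C6 is drawn cis. In the step `F[CH2:9]/[CH:4]=[CH:6]\[CH:7]=[CH2:3]>>F/[CH:9]=[CH:4]\[CH:6]=[CH:7]/[CH3:3]`, H9-C9 breaks and H9-C3 forms. C9-C4 rises to a double bond, and so does C6-C7. C4-C6 drops to a single bond, and so does C7-C3. The product `[CH3:3]/[CH:7]=[CH:6]\[CH:4]=[CH:9]/F` has the fluorine on a doubly bonded carbon and a methyl group at C3.

From the structures one would expect a cyclic array of six atoms with H9 held between the two terminal carbons. The forecaster reasoned that no charges would separate along the way. It reasoned that the barrier should come from the cost of partly breaking a bond from carbon to hydrogen. The forecaster thought that fluorine would stabilise the changing C9 only weakly, so the barrier was expected to stay close to that of the unsubstituted hydrocarbon. For the reaction energy, the forecaster argued that a fluorine conjugated with the diene and a methyl cap at the other end should stabilise the product. It thought that keeping both double bonds cis would cost something, so the product was expected to lie somewhat below the reactant.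

A convention is needed for the energies that come next: unless something else is named, an energy here is an electronic energy at ωB97M-V/def2-TZVP on geometries from B3LYP-D3(BJ)/def2-SVP in the gas phase, and a barrier is counted from the reactant at its lowest located minimum. For the hydrogen shift the calculation gives a barrier of 38.0 kcal/mol in electronic energy above the reactant at its lowest located minimum at ωB97M-V/def2-TZVP//B3LYP-D3(BJ)/def2-SVP in the gas phase. On the height of the saddle point, the blind forecast of 35.0 kcal/mol for the barrier in electronic energy above the reactant at its lowest located minimum at ωB97M-V/def2-TZVP//B3LYP-D3(BJ)/def2-SVP in the gas phase came out 3.0 kcal/mol too low. Between the two sides the calculation gives a reaction energy of -4.6 kcal/mol in electronic energy between the separate, relaxed molecules of the two sides at ωB97M-V/def2-TZVP//B3LYP-D3(BJ)/def2-SVP in the gas phase. On that quantity, the blind forecast of -3.0 kcal/mol for the reaction energy in electronic energy between the separate, relaxed molecules of the two sides at ωB97M-V/def2-TZVP//B3LYP-D3(BJ)/def2-SVP in the gas phase came out 1.6 kcal/mol too high, which counts as a hit.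

One geometry can be evaluated by several methods, and here the same saddle point gives a barrier in electronic energy above the reactant at its lowest located minimum in the gas phase of 34.9 kcal/mol at B3LYP-D3(BJ)/def2-SVP, 36.6 kcal/mol at M06-2X/def2-SVP, 38.2 kcal/mol at M06-2X/def2-TZVP, 38.1 kcal/mol at ωB97X-D/def2-TZVP and 38.0 kcal/mol at ωB97M-V/def2-TZVP. Set against the method of the geometry itself, going from B3LYP-D3(BJ)/def2-SVP to M06-2X/def2-SVP//B3LYP-D3(BJ)/def2-SVP, in electronic energy in the gas phase, raises the barrier by 1.7 kcal/mol. With the other basis set for that functional, going from B3LYP-D3(BJ)/def2-SVP to M06-2X/def2-TZVP//B3LYP-D3(BJ)/def2-SVP, in electronic energy in the gas phase, raises the barrier by 3.3 kcal/mol. According to the calculation, going from B3LYP-D3(BJ)/def2-SVP to ωB97X-D/def2-TZVP//B3LYP-D3(BJ)/def2-SVP, in electronic energy in the gas phase, raises the barrier by 3.2 kcal/mol. The medium is the remaining variable. For the first continuum, going from the gas phase to a conductor-like polarizable continuum model of toluene at B3LYP-D3(BJ)/def2-SVP, in electronic energy, moves the barrier by 0.4 kcal/mol, which counts as about the same. For the second, going from the gas phase to a conductor-like polarizable continuum model of acetonitrile at B3LYP-D3(BJ)/def2-SVP, in electronic energy, moves the barrier by 0.7 kcal/mol, which counts as about the same.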